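Student: Looking only at the drawn structures, how high is the barrier for opening this ring, and what does the transition state look like?

Tutor: Let us begin with what a forecaster had in hand and what was hidden. It saw the reactant `Cc1nnco1` and the product `C[C-]=[N+]=NC=O`, the list of bonds that change, and the method that was going to be used. It saw no energy, no length and no bond order from the calculation.

With labels, the step is `C[c:5]1[n:2][n:4][cH:8][o:7]1>>C[C-:5]=[N+:2]=[N:4][CH:8]=[O:7]`. The reactant is a ring of five atoms. C5 bears the methyl group and is bonded in the ring to N2 and to O7. N2 is bonded to N4, N4 to C8, and C8 closes the ring through O7. In the product the ring is gone. C5-O7 breaks, and what remains is an open chain that runs from C5 over N2 and N4 to C8, with O7 as the end atom on C8. As drawn, C5 carries a formal negative charge and N2 a formal positive one.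

Now the reasoning from the structures alone. The forecaster reasoned that cutting one bond of a stabilised ring should cost that stabilisation on top of the bond itself. It thought that the open chain would lie high above the ring. From this the forecaster concluded that the barrier should be large, and that the transition state should look like the opened product. The forecaster expected the methyl group to give the changing C5 almost no help. It expected some help from the carbonyl group growing at C8 and O7. For the breaking bond the forecaster expected a stretch well beyond the ring length at the transition state.

Then the calculation, starting with geometry. The optimised ring has C5-O7 measuring 1.36 Å at the reactant end of the path. At the saddle point the same pair of atoms stands apart, with C5-O7 measuring 2.34 Å at the transition state, and the motion across the top has a single imaginary frequency of 249i cm-1. On that distance, the blind forecast of 2.00 Å for C5-O7 at the transition state was 0.34 Å too short.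

The next question is how the electrons have moved along with the atoms. A word on definitions comes in here: the charges are IAO charges and the bond orders are of Wiberg's kind, in the IAO basis, at B3LYP-D3(BJ)/def2-SVP. The breaking bond is left with a bond order of 0.21 for C5-O7 at the transition state. Around what was the ring, the calculation finds a bond order of 2.29 for C5-N2, a bond order of 1.28 for C8-N4 and a bond order of 1.65 for C8-O7. The charges at the two ends of the breaking bond can be followed as well. The carbon goes from a charge of 0.30 e on C5 at the reactant end of the path to a charge of 0.19 e on C5 at the transition state. The oxygen goes from a charge of -0.26 e on O7 at the reactant end of the path to a charge of -0.46 e on O7 at the transition state. As a share of the way, C5-O7 has made 85% of its change in bond order. Along the whole route, the path has a single stage. Where the saddle point sits on that route is then settled: the blind forecast that the transition state would be late holds: the transition state is late.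

Only now the energies, and their convention: the level is ωB97M-V/def2-TZVP//B3LYP-D3(BJ)/def2-SVP in the gas phase and the energies are given in electronic energy, unless something else is named; a barrier is counted from the minimum at the reactant end of the path. The open chain and the ring are separated by a reaction energy in electronic energy between the minima at the two ends of the path at ωB97M-V/def2-TZVP//B3LYP-D3(BJ)/def2-SVP in the gas phase that comes to 40.3 kcal/mol. For the climb itself three methods were applied to the same geometries. One of them yields a 38.5 kcal/mol barrier in electronic energy above the minimum at the reactant end of the path at B3LYP-D3(BJ)/def2-SVP in the gas phase. A second yields a 44.9 kcal/mol barrier in electronic energy above the minimum at the reactant end of the path at M06-2X/def2-TZVP//B3LYP-D3(BJ)/def2-SVP in the gas phase. The third, the reference of this answer, has a 45.1 kcal/mol barrier in electronic energy above the minimum at the reactant end of the path at ωB97M-V/def2-TZVP//B3LYP-D3(BJ)/def2-SVP in the gas phase. The blind forecast of 54.0 kcal/mol for the barrier in electronic energy above the minimum at the reactant end of the path at ωB97M-V/def2-TZVP//B3LYP-D3(BJ)/def2-SVP in the gas phase was 8.9 kcal/mol too high.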